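`Fc1ccccc1[C:6]#[N+:1][S-:3].FC(F)(F)[C:8]#[CH:9]>>Fc1ccccc1-[c:6]1[n:1][s:3][cH:9][c:8]1C(F)(F)F`

`CCC[C:6]#[N+:1][S-:3].FC(F)(F)[C:8]#[CH:9]>>CCC[c:6]1[n:1][s:3][cH:9][c:8]1C(F)(F)F`

One class holds both reactions shown: taken from left to right as drawn, either one is a 1,3-dipolar cycloaddition of a nitrile sulfide to an alkyne.

A single group differs between the two reactions: the 2-fluorophenyl member has a 2-fluorophenyl group where the propyl member has a propyl group. The left-hand side of each reaction holds two separate molecules. One is the nitrile sulfide, in which C6 is triple-bonded to N1 and N1 is bonded to S3, with a formal positive charge on N1 and a formal negative charge on S3. The other is an alkyne, with C8 triple-bonded to C9, a trifluoromethyl group on C8 and a hydrogen on C9. The right-hand side of each reaction holds one molecule, and the formal charges are absent from it. Its ring has five members: one nitrogen atom, one sulfur atom and three carbon atoms. The right-hand side has two bonds that the left-hand side lacks, the new bond C6-C8 and the new bond S3-C9. These close the ring, which runs C6, N1, S3, C9, C8. The two triple bonds are gone: ring bonds now join C6 to N1 and C8 to C9. On both sides the varied group is attached directly to C6, an atom whose bonds change. The 2-fluorophenyl group is attached through a ring carbon, and its fluorine stands on the neighbouring ring carbon, three bonds from C6. The propyl group is attached through the end carbon of its three-carbon chain.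

Lower means further towards the negative; at 1.0 kcal/mol or less apart, two reaction energies are too close to call; the structures of reactants and products were optimised once, in the gas phase, and both media use them; either member's reaction energy is a difference between the separate, relaxed molecules of the two sides: right-hand side less left-hand side; what is compared throughout is the electronic reaction energy at B3LYP-D3(BJ)/def2-SVP. In the gas phase the 2-fluorophenyl member shows a reaction energy of -84.1 kcal/mol, the propyl member one of -88.0 kcal/mol: the propyl member is lower in reaction energy by 3.9 kcal/mol. The 2-fluorophenyl member has a reaction energy of -82.8 kcal/mol in a conductor-like polarizable continuum model of toluene, the propyl member one of -85.3 kcal/mol; the propyl member's reaction energy is the lower of the two, by 2.5 kcal/mol. Subtracting the 2-fluorophenyl member's reaction energy from the propyl member's gives the energy of a formal exchange: the propyl member's reaction forwards, the 2-fluorophenyl member's backwards. From the gas phase to the conductor-like model of toluene, +1.3 kcal/mol is the shift of the 2-fluorophenyl member's reaction energy and +2.7 kcal/mol that of the propyl member's; the difference reads -3.9 kcal/mol in the gas phase and -2.5 kcal/mol in the conductor-like model of toluene and so changes by 1.4 kcal/mol. For 363 pairs from 281 reactions of the class, a reaction energy shifts by 1.8 kcal/mol in the median, a difference by 0.2 kcal/mol (sizes only); eight in ten differences change by 0.6 kcal/mol at most; of 186 pairs with a lower member in the gas phase, that member is still the lower in the conductor-like model of toluene in 176, the other one in none, and the call is too close in 10; that count includes this pair. Looking ahead to the next pair of this class, take the difference in the conductor-like model of toluene to be its value in the gas phase: within 0.6 kcal/mol of that value eight times out of ten; in 176 of the 186 ranked pairs the lower member stays the same; one reaction energy alone shifts by 1.8 kcal/mol in the median, at least double the 0.2 kcal/mol of a difference; the accuracy of the continuum model is not what these counts test. The rule, applied to this pair, misses by 1.4 kcal/mol, outside the 0.6 kcal/mol allowed; the propyl member stays the lower member, in the gas phase and in the conductor-like model of toluene.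

How often such an estimate holds was counted on some computed cases of the class; for further cases it may hold less often.

On the same geometries the more reliable ωB97M-V/def2-TZVP gives gas-phase reaction energies of -91.6 kcal/mol for the 2-fluorophenyl member and -92.0 kcal/mol for the propyl member. By those values the two reaction energies are too close to rank. In toluene, by the same solvent shifts as above, they become -90.3 kcal/mol for the 2-fluorophenyl member and -89.3 kcal/mol for the propyl member, so there the two reaction energies are too close to rank.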